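What exactly is on the page? The step as drawn is `C[C@:3]1([C:5](=O)C(F)(F)F)[CH:2]=[CH:8][CH:1]=[CH:6]1>>C[C:3]1=[CH:6][CH:1]=[CH:8][C@@H:2]1[C:5](=O)C(F)(F)F`. In the reactant, C3 is a ring carbon that carries a methyl group and an acyl group. The carbonyl carbon of that acyl group is C5, and it bears a trifluoromethyl group. C2 and C6 flank C3, and each of them carries one hydrogen. The ring of the reactant has five carbon atoms. In the product, the acyl group stands on C2, and the methyl group stays on C3. Reading the two sides against each other, C5-C2 forms and C5-C3 breaks. C3-C6 rises to a double bond, and C8-C1 rises to a double bond as well. C2-C8 drops to a single bond, and C1-C6 drops to a single bond too. The step drawn here, read from left to right, is a [1,5]-sigmatropic shift of an acyl group around a cyclopentadiene ring.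

What has to be known now? How high is the barrier of this shift, and what does that phrase refer to: which kind of energy, which zero, which level, which medium? Does the figure move when the structures stay fixed and the level changes? Does it move when a continuum surrounds the molecule? And where does the step end?

A barrier needs its terms named beforehand. In what comes next, energies are given in electronic energy at ωB97M-V/def2-TZVP//B3LYP-D3(BJ)/def2-SVP in the gas phase, unless something else is named, and a barrier is counted from the reactant at its lowest located minimum. On those terms the calculation finds a barrier in electronic energy above the reactant at its lowest located minimum at ωB97M-V/def2-TZVP//B3LYP-D3(BJ)/def2-SVP in the gas phase that comes to 24.3 kcal/mol.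

Is that figure the barrier, or one barrier among several? The structures can stay as they are while the level of the energy changes. Keeping the structures of the saddle point and of the minima on both sides as B3LYP-D3(BJ)/def2-SVP gave them, the barrier in electronic energy above the reactant at its lowest located minimum in the gas phase is 21.4 kcal/mol at B3LYP-D3(BJ)/def2-SVP, 18.7 kcal/mol at PBE0-D3(BJ)/def2-SVP, 22.6 kcal/mol at ωB97X-D/def2-SVP and 24.3 kcal/mol at ωB97M-V/def2-TZVP.

What does each change do, counted against the level that supplied the geometries? For the first comparison, going from B3LYP-D3(BJ)/def2-SVP to PBE0-D3(BJ)/def2-SVP//B3LYP-D3(BJ)/def2-SVP, in electronic energy in the gas phase, lowers the barrier, counted from the reactant at its lowest located minimum, by 2.7 kcal/mol. For the second, going from B3LYP-D3(BJ)/def2-SVP to ωB97X-D/def2-SVP//B3LYP-D3(BJ)/def2-SVP, in electronic energy in the gas phase, raises the barrier, counted from the reactant at its lowest located minimum, by 1.1 kcal/mol.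

One question remains on the barrier: what does a continuum do to it? Take the first solvent: going from the gas phase to a conductor-like polarizable continuum model of acetonitrile at B3LYP-D3(BJ)/def2-SVP, in electronic energy, moves the barrier, counted from the reactant at its lowest located minimum, by 0.2 kcal/mol, which counts as about the same. With its other model, going from the gas phase to the SMD (solvation model based on density) continuum model of acetonitrile at B3LYP-D3(BJ)/def2-SVP, in electronic energy, moves the barrier, counted from the reactant at its lowest located minimum, by 0.2 kcal/mol, which counts as about the same. For the second solvent, going from the gas phase to a conductor-like polarizable continuum model of toluene at B3LYP-D3(BJ)/def2-SVP, in electronic energy, moves the barrier, counted from the reactant at its lowest located minimum, by 0.1 kcal/mol, which counts as about the same. With its other model, going from the gas phase to the SMD (solvation model based on density) continuum model of toluene at B3LYP-D3(BJ)/def2-SVP, in electronic energy, moves the barrier, counted from the reactant at its lowest located minimum, by 0.3 kcal/mol, which counts as about the same.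

Where does the shift end up? The path closes with a -3.2 kcal/mol reaction energy in electronic energy between the minima at the two ends of the path at B3LYP-D3(BJ)/def2-SVP in the gas phase. The shift ends with a -2.6 kcal/mol reaction energy in electronic energy between the minima at the two ends of the path at ωB97M-V/def2-TZVP//B3LYP-D3(BJ)/def2-SVP in the gas phase.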